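`Br[C:4]#[N+:3][O-:2].C[C:1](C)=[CH:5]C=O>>C[C:1]1(C)[O:2][N:3]=[C:4](Br)[C@H:5]1C=O`

`Br[C:4]#[N+:3][O-:2].C[C:1](C)=[CH:5]c1ccccc1>>C[C:1]1(C)[O:2][N:3]=[C:4](Br)[C@H:5]1c1ccccc1`

As drawn, from left to right, either reaction is a 1,3-dipolar cycloaddition of a nitrile oxide to an alkene.

The formyl member and the phenyl member share one nitrile oxide, bromonitrile oxide: C4 carries the bromine and is triple-bonded to N3, and N3 carries O2, with a formal plus charge on N3 and a formal minus charge on O2. They also share most of the alkene frame: C1 carries two methyl groups and is double-bonded to C5, and C5 has one hydrogen. In both reactions two new bonds form, C4-C5 and O2-C1. No bond breaks outright as drawn. C5-C1 drops to a single bond, and C4-N3 is drawn triple on the left and double on the right. The one change is the remaining group on C5. The formyl member has a formyl group there, joined through its carbon; the phenyl member has a phenyl ring, joined through one ring carbon. This group sits directly on a reacting atom, the one that takes on the new bond to C4. Each product is a five-membered isoxazoline ring running O2, N3, C4, C5, C1, with a double bond between N3 and C4. The bromine stays on C4, the two methyl groups stay on C1, and C5 keeps its hydrogen and its formyl group or phenyl ring.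

The kind of energy and the level stay the same throughout: electronic energy, at B3LYP-D3(BJ)/def2-SVP; both members' barriers are counted from the separated molecules; a gap is called only where it is larger than 1.0 kcal/mol; both media use one set of geometries, optimised in the gas phase.

In the gas phase the barrier is 5.5 kcal/mol for the formyl member and 4.3 kcal/mol for the phenyl member; the gap is 1.2 kcal/mol, and the lower barrier is the phenyl member's.

In a conductor-like polarizable continuum model of toluene, the formyl member has a barrier of 6.5 kcal/mol and the phenyl member one of 5.3 kcal/mol; the phenyl member's is the lower by 1.2 kcal/mol.

The barriers move by +1.0 kcal/mol for the formyl member and by +1.0 kcal/mol for the phenyl member between the gas phase and the conductor-like model of toluene: taken as the phenyl member's barrier less the formyl member's, the gap is -1.2 kcal/mol before the change and after, the same to the tenth.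

Over 781 counted pairs, made of 884 reactions of this class, by size, the median move is 0.9 kcal/mol for a barrier and 0.2 kcal/mol for a gap, and eight gaps of ten move by 0.4 kcal/mol or less; counted over the 445 pairs whose gap is called in the gas phase: the same order in the conductor-like model of toluene in 420, the other order in none, too close to call in 25; the count takes in this pair too.

Should a further pair of this class come up, what the gap is in the gas phase serves as the estimate in the conductor-like model of toluene, and eight of ten stay within 0.4 kcal/mol of that; the barriers themselves move at least twice as far: 0.9 kcal/mol in the median against 0.2 kcal/mol; these numbers are on the change of medium alone, not on how true the continuum model is.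

For this pair the gap's move is 0.0 kcal/mol: within the 0.4 kcal/mol that covers eight cases of ten; and the order stands: the lower barrier is the phenyl member's in the gas phase and in the conductor-like model of toluene.

How often such an estimate holds was counted on some computed cases of the class; for further cases it may hold less often.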